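A: The step as drawn is `CC(C)C[C:5]#[N+:3][N-:1][C:2](C1CC1)=[O:4]>>CC(C)C[c:5]1[n:3][n:1][c:2](C2CC2)[o:4]1`. An isobutyl group sits on C5 and a cyclopropyl ring on C2, the carbon that also bears O4.

B: What stands between those two carbons?

A: N3 and N1. C5 is triple-bonded to N3, which carries the plus charge, and N1, which carries the minus charge, is bonded to C2.

B: And what changes as drawn?

A: C5-O4 forms. C2-O4 drops to a single bond, C5-N3 drops to a double bond and N1-C2 rises to a double bond. The product holds a five-membered ring. As drawn, from left to right, this step is a ring closure of an N-acyl nitrile imine to a 1,3,4-oxadiazole.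

B: How high is the barrier, and what becomes of that number when the kind of energy or the level changes?

A: What follows is electronic energy at ωB97M-V/def2-TZVP on geometries from B3LYP-D3(BJ)/def2-SVP in the gas phase, with each barrier counted from the reactant at its lowest located minimum, wherever nothing else is named. The closure of the ring needs a barrier of 7.3 kcal/mol at ωB97M-V/def2-TZVP//B3LYP-D3(BJ)/def2-SVP in the gas phase, in electronic energy, above the reactant at its lowest located minimum.

B: Zero-point energy next?

A: With it, the climb comes to a barrier of 6.6 kcal/mol at ωB97M-V/def2-TZVP//B3LYP-D3(BJ)/def2-SVP in the gas phase, in electronic energy with zero-point energy, above the reactant at its lowest located minimum. At B3LYP-D3(BJ)/def2-SVP in the gas phase, electronic energy with zero-point energy in place of electronic energy moves the barrier, counted from the reactant at its lowest located minimum, by 0.7 kcal/mol: the two values count as about the same.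

B: And enthalpy?

A: The enthalpy of activation is the enthalpy of the saddle point minus that of the reactant, with zero-point and thermal energy counted in. The calculation places a barrier of 6.2 kcal/mol at ωB97M-V/def2-TZVP//B3LYP-D3(BJ)/def2-SVP in the gas phase, in enthalpy, above the reactant at its lowest located minimum here. For comparison, at B3LYP-D3(BJ)/def2-SVP in the gas phase, enthalpy in place of electronic energy lowers the barrier, counted from the reactant at its lowest located minimum, by 1.1 kcal/mol.

B: Then free energy?

A: With harmonic modes, the saddle point stands at a barrier of 7.5 kcal/mol at ωB97M-V/def2-TZVP//B3LYP-D3(BJ)/def2-SVP in the gas phase, in free energy (harmonic, 1 atm), above the reactant at its lowest located minimum. The other standard state gives a barrier of 7.5 kcal/mol at ωB97M-V/def2-TZVP//B3LYP-D3(BJ)/def2-SVP in the gas phase, in free energy (harmonic, 1 M), above the reactant at its lowest located minimum. Treating the low modes after Grimme gives a barrier of 7.2 kcal/mol at ωB97M-V/def2-TZVP//B3LYP-D3(BJ)/def2-SVP in the gas phase, in free energy (low modes after Grimme, 1 atm), above the reactant at its lowest located minimum. That treatment in the other standard state gives a barrier of 7.2 kcal/mol at ωB97M-V/def2-TZVP//B3LYP-D3(BJ)/def2-SVP in the gas phase, in free energy (low modes after Grimme, 1 M), above the reactant at its lowest located minimum.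

B: What about the same geometries at other levels?

A: On the geometries optimised at B3LYP-D3(BJ)/def2-SVP, the saddle point's and those of the minima on both sides, the barrier in electronic energy above the reactant at its lowest located minimum in the gas phase comes to 9.3 kcal/mol at B3LYP-D3(BJ)/def2-SVP, 10.3 kcal/mol at M06-2X/6-31G(d), 8.1 kcal/mol at PBE0-D3(BJ)/def2-TZVP, 8.2 kcal/mol at ωB97X-D/6-311+G(d,p) and 7.3 kcal/mol at ωB97M-V/def2-TZVP.

B: And each shift against the level of the geometries?

A: To begin, in electronic energy in the gas phase, the change from B3LYP-D3(BJ)/def2-SVP to M06-2X/6-31G(d)//B3LYP-D3(BJ)/def2-SVP moves the barrier, counted from the reactant at its lowest located minimum, by 1.0 kcal/mol: the two values count as about the same. Next, in electronic energy in the gas phase, the change from B3LYP-D3(BJ)/def2-SVP to PBE0-D3(BJ)/def2-TZVP//B3LYP-D3(BJ)/def2-SVP lowers the barrier, counted from the reactant at its lowest located minimum, by 1.2 kcal/mol. Then, in electronic energy in the gas phase, the change from B3LYP-D3(BJ)/def2-SVP to ωB97X-D/6-311+G(d,p)//B3LYP-D3(BJ)/def2-SVP lowers the barrier, counted from the reactant at its lowest located minimum, by 1.1 kcal/mol.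

B: Where does the step lead?

A: The step has a reaction energy of -28.6 kcal/mol at B3LYP-D3(BJ)/def2-SVP in the gas phase, in electronic energy, between the minima at the two ends of the path. It ends with a reaction energy of -37.6 kcal/mol at ωB97M-V/def2-TZVP//B3LYP-D3(BJ)/def2-SVP in the gas phase, in electronic energy, between the minima at the two ends of the path.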